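The left side of `[CH3:6][OH:1].CCC[CH:9]=[O:5]>>[CH2:6]=[O:1].CCC[CH2:9][OH:5]` holds two small neutral molecules, and each carries its reacting atoms at one end. As drawn, from left to right, this step is an uncatalysed transfer of two hydrogens from an alcohol to a carbonyl group.

The alcohol is methanol, `[CH3:6][OH:1]`. Its single carbon, C6, bears three hydrogens, one of them named H6, and is joined to O1, which bears H1. C6 has no carbon neighbour, and O1 has C6 and H1 as its two neighbours. The carbonyl partner is butanal, `CCC[CH:9]=[O:5]`, a chain of four carbons with the carbonyl group at one end. Its carbonyl carbon, C9, bears one hydrogen and a straight three-carbon chain, and it is doubly bonded to O5. O5 has no other neighbour and bears no hydrogen. The chain carbon next to C9 is a methylene group, and no atom of the chain carries a label.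

Two bonds break: H6-C6 and O1-H1. Two bonds form: H6-C9 and H1-O5. Both of the hydrogens that change partner therefore start on the alcohol. H6 is bound to a carbon on both sides of the arrow, and H1 is bound to an oxygen on both sides. The two carbon-oxygen bonds change as well: C6-O1 rises to a double bond, and C9-O5 drops to a single bond. No carbon-carbon bond is made or broken, and neither molecule gains or loses a carbon.

On the right stand formaldehyde, `[CH2:6]=[O:1]`, whose C6 now bears two hydrogens and a double bond to O1, and butanol, `CCC[CH2:9][OH:5]`, whose C9 now bears two hydrogens and whose O5 now bears the former H1.

Both barriers count from the separated molecules, at B3LYP-D3(BJ)/def2-SVP, with geometries and harmonic frequencies of that level, as ideal gases at 298.15 K and 1 atm each; in this class two molecules meet at the saddle point. The Gibbs free energy of activation is the electronic barrier plus the changes in zero-point energy and thermal enthalpy, plus the entropy term, which is minus the temperature times the change in entropy. A correction of +9.3 kcal/mol leads from 23.1 kcal/mol in electronic energy to 32.4 kcal/mol in free energy. By itself the entropy term is +12.6 kcal/mol: two molecules that moved freely are one unit at the saddle point, and that motion is now vibration. Over 91 counted reactions of the class: a median of +9.7 kcal/mol, +8.9 kcal/mol to +10.4 kcal/mol for four in five; here it lies inside that range. What to try on a further reaction of the class: add 9.7 kcal/mol, allow a margin of 0.8 kcal/mol; at least four cases in five stayed inside that. This reaction's own sum, 32.8 kcal/mol, misses the computed 32.4 kcal/mol by 0.4 kcal/mol: inside the margin.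

How often such an estimate holds was counted on some computed cases of the class; for further cases it may hold less often.

With the geometries unchanged, a better level, ωB97M-V/def2-TZVP, gives this step an electronic barrier of 31.4 kcal/mol.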